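The forecaster thought at once of a fragmentation through a cyclic transition state in which a hydrogen crosses the ring. The starting molecule is `CC(C)=CNC(N)N`, with labels `C[C:4](C)=[CH:6][NH:2][CH:9](N)[NH2:8]`. As drawn, N8 carries H8 and is bonded to C9, C9 is bonded to N2, N2 to C6, and C6 is doubly bonded to C4, which bears two methyl groups. On the way to `[H]/[N:8]=[CH:9]/N` and `[H]/[N:2]=[CH:6]\[CH:4](C)C`, the bond C4-H8 forms, N8-H8 breaks and C9-N2 breaks. The reacting atoms form a ring of six atoms at the transition state.

The forecaster reasoned that the free amino group on C9 would push the aminal carbon along and should make the cleavage of the link to N2 cheaper. It reasoned that C4 should accept the hydrogen readily, since that carbon would end as a plain saturated centre. Against this the forecaster argued that a cyclic hydrogen transfer with cleavage of a nitrogen-hydrogen bond would keep the barrier up. The forecaster pictured the push from the amidine side and the pull on the hydrogen as balanced, so that both breaking bonds should be stretched to a like degree, with the hydrogen expected roughly midway. The forecaster assumed a reaction with almost no change in electronic energy, so that the transition state should be central.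

The geometry comes first. The link between the aminal carbon and the enamine nitrogen starts from a C9-N2 distance of 1.47 Å at the reactant end of the path, and the optimised saddle point has a C9-N2 distance of 2.43 Å at the transition state. For this distance, the forecast of 1.98 Å for C9-N2 is 0.45 Å shorter than the calculated value. The bond to the migrating hydrogen starts from an N8-H8 distance of 1.02 Å at the reactant end of the path and stands at an N8-H8 distance of 1.14 Å at the transition state. The forecast of 1.30 Å for N8-H8 is 0.16 Å longer than the calculated value. The new bond shows a C4-H8 distance of 1.69 Å, against a C4-H8 distance of 1.11 Å at the product end of the path.

How far has each bond changed? Here the charges are IAO charges and the bond orders are of Wiberg's kind, in the IAO basis, at B3LYP-D3(BJ)/def2-SVP. In the calculation, C9-N2 has covered 78% of the way to its product bond order at the transition state, while N8-H8 has covered 29% of the way to its product bond order. For the forming bond, C4-H8 has covered 23% of the way to its product bond order. The two breaking bonds are thus less evenly stretched than the forecaster pictured, with C9-N2 ahead, and the hydrogen lies nearer to N8 than expected. The sequence along the path is stated likewise: along the path N8-H8 lags behind C9-N2, and along the path N8-H8 and C4-H8 change together. In the mean, on average the three forming and breaking bonds stand at 43% of their change in bond order at the transition state. On the place of the saddle point, the blind forecast that the transition state would be central holds: the transition state is central.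

The energies remain. For them, the level is ωB97M-V/def2-TZVP//B3LYP-D3(BJ)/def2-SVP in the gas phase and the energies are given in electronic energy, unless something else is named; a barrier is counted from the minimum at the reactant end of the path. The two ends of the path are separated by a reaction energy of 1.3 kcal/mol in electronic energy between the minima at the two ends of the path at ωB97M-V/def2-TZVP//B3LYP-D3(BJ)/def2-SVP in the gas phase. On the geometry's own level the computation yields a barrier in electronic energy above the minimum at the reactant end of the path at B3LYP-D3(BJ)/def2-SVP in the gas phase that comes to 32.7 kcal/mol. The calculation finds a barrier in electronic energy above the minimum at the reactant end of the path at ωB97M-V/def2-TZVP//B3LYP-D3(BJ)/def2-SVP in the gas phase that comes to 41.2 kcal/mol. The blind forecast of 33.0 kcal/mol for the barrier in electronic energy above the minimum at the reactant end of the path at ωB97M-V/def2-TZVP//B3LYP-D3(BJ)/def2-SVP in the gas phase lies 8.2 kcal/mol under the calculated value.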